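`COC[C@H:8]1[CH2:7][CH:4]=[N:5]1`

Bonds to account for: C7-C8 breaks, C7-C4 rises to a double bond, N5-C8 rises to a double bond, and C4-N5 drops to a single bond. Nothing forms between atoms that start out unbonded: all four changes sit on bonds already present in the ring. The whole reaction, labels on: `COC[C@H:8]1[CH2:7][CH:4]=[N:5]1>>COC/[CH:8]=[N:5]\[CH:4]=[CH2:7]`.

The reactant, `COC[C@H]1CC=N1`, is a four-membered ring of three carbons and one nitrogen, with one carbon-nitrogen double bond in it. Labelled, it reads `COC[C@H:8]1[CH2:7][CH:4]=[N:5]1`. Going round the ring: C4 carries one hydrogen and is double-bonded to N5. N5 carries no hydrogen and is singly bonded to C8. C8 is the saturated ring carbon on nitrogen, a stereocentre with one hydrogen and the substituent. C7 is a ring methylene between C8 and C4.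

The one substituent is a methoxymethyl group on C8: its methylene carbon is bonded directly to C8, then comes the ether oxygen, then the methyl. None of the bonds in that group is on my list of changes. C4 and C7 carry hydrogens and nothing else.

The product, `C=C/N=C\COC`, labelled `COC/[CH:8]=[N:5]\[CH:4]=[CH2:7]`, is an open chain with the atoms in the order C7, C4, N5, C8. C7 and C8, neighbours in the ring, end up at the two ends of that chain. C7 is a terminal methylene, C4 keeps its one hydrogen, and N5 sits in the middle of the chain with no hydrogen. C8 keeps its hydrogen and the methoxymethyl group, and it is a stereocentre in the reactant and a doubly bonded carbon in the product. As drawn, the double bond at C8 is (Z): the methoxymethyl group on C8 and C4 on N5 stand on the same side of it.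

A card of this reaction's class is counted over 44 reactions that we have computed ourselves, each with a path that joins its two ends; each is, as drawn, a four-electron ring opening of a 1-azetine; all of them are computed here along the path that forms the new carbon-nitrogen double bond in the (Z) form, and start from a 1-azetine with a group at position 4, the saturated carbon on nitrogen. A barrier counts from the minimum at the reactant end of the path; all energies are electronic, at ωB97M-V/def2-TZVP//B3LYP-D3(BJ)/def2-SVP in the gas phase. The card's median barrier is 39.2 kcal/mol, and eight of ten of its barriers lie between 35.7 kcal/mol and 42.9 kcal/mol. Tried on its own members, each left out in turn, the median of the others misses the calculated barrier by 1.9 kcal/mol on the mean; 68% of these estimates lie within two kcal/mol. Made without this reaction, the estimate is 39.2 kcal/mol. Calculated, the barrier is 37.2 kcal/mol. Among the card's barriers this one lies inside the span that holds eight of ten. The estimate came out 2.0 kcal/mol too high, a miss about as large as the card's mean error of 1.9 kcal/mol. At the saddle point, for C7-C8 eight of ten of the card's reactions have 2.13 Å to 2.17 Å, the card estimates 2.16 Å, and the calculation gives 2.14 Å. By how far its bonds have changed, this is a central transition state.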